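In the five-membered ring of `CC(C)[c:9]1[n:7][n:6](C)[c:3](=O)[o:5]1`, an isopropyl group sits on C9 and a methyl group on N6. C3 stands between N6 and O5 and carries an exocyclic oxygen, an atom without a label, as a carbonyl group. C9 is bonded to N7 and to O5, and N7 is bonded to N6. The ring thus holds three heteroatoms: O5, N6 and N7. N7 and O5 carry no substituent outside the ring, and no ring atom bears a hydrogen. The reaction as drawn is `CC(C)[c:9]1[n:7][n:6](C)[c:3](=O)[o:5]1>>CC(C)[C:9]#[N+:7][N-:6]C.O=[C:3]=[O:5]`. The step drawn here, read from left to right, is a loss of carbon dioxide from a 1,3,4-oxadiazol-2(3H)-one to a nitrile imine.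

Two of the five ring bonds are cut. C9-O5 breaks and N6-C3 breaks. These two bonds flank C3-O5, and the ring falls into two fragments: one holds C3, O5 and the exocyclic oxygen, and the other is the open chain of C9, N7 and N6. No bond forms between atoms that were unbonded in the reactant: every bond in the products joins two atoms already joined in the ring. C3-O5 rises to a double bond, and C3 in `O=C=O` bears two double bonds to oxygen. C9-N7 rises to a triple bond, and in `C[N-:6][N+:7]#[C:9]C(C)C` C9 bears the isopropyl group and N7 alone. N7 stays bonded to N6 and carries a formal positive charge. N6 keeps its methyl group and carries a formal negative charge.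

Counted from the reactant at its lowest located minimum: electronic energies, gas phase, geometries from B3LYP-D3(BJ)/def2-SVP throughout. At M06-2X/def2-TZVP this step's barrier is 57.2 kcal/mol, at ωB97M-V/def2-TZVP 58.9 kcal/mol: a move by +1.7 kcal/mol. That move has a median of +0.8 kcal/mol in its class (83 steps computed alike) and runs from +0.5 kcal/mol to +1.4 kcal/mol in eight of ten: this step lies over the upper end of that span. Add the class's median to a barrier at M06-2X/def2-TZVP: in eight of ten or more of these steps the sum lay within 0.6 kcal/mol of the barrier at ωB97M-V/def2-TZVP; on a next step of the class allow for as much. For this step the sum did not come within the allowance: 58.0 kcal/mol, 0.9 kcal/mol from its barrier at ωB97M-V/def2-TZVP; taken as it is, the barrier at M06-2X/def2-TZVP misses that at ωB97M-V/def2-TZVP by 1.7 kcal/mol; this step is one of the 83 steps counted.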